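Bonds to track in `CC(C)C/[CH:3]=[CH:6]/[CH2:1][O:4][C:5](C(Cl)(Cl)Cl)=[NH:2]>>CC(C)C[C@H:3]([CH:6]=[CH2:1])[NH:2][C:5](C(Cl)(Cl)Cl)=[O:4]`: N2-C3 forms and O4-C1 breaks. The reactant is an allylic trichloroacetimidate. O4 links the allyl part, through its methylene end C1, to C5. C5 carries a trichloromethyl group and a double bond to N2, and N2 bears one hydrogen. In the allyl part C1 is joined to C6, and C6 is joined by a double bond to C3. C3 bears one hydrogen and an isobutyl group, drawn trans to C1 across that double bond. N2, C5, O4, C1, C6 and C3 make up a ring of six atoms at the transition state, and its shape is chair. In the same step C5-O4 rises to a double bond, N2-C5 drops to a single bond, C1-C6 rises to a double bond and C6-C3 drops to a single bond. The product is a trichloroacetamide. New in it are the amide group, attached through N2 to C3, and the vinyl group on C3. C3 is now a stereocentre, drawn as one configuration.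

33 reactions that we have computed ourselves make up a card (the numbers of one class's reactions, counted together) of this reaction's class: each is, as drawn, a [3,3]-sigmatropic rearrangement of an allylic imidate to an amide (the Overman type); without exception they start from an allyl trifluoroacetimidate with a group on the middle carbon, or an (E) or (Z) group on the far end carbon of the allyl part, or an allyl trichloroacetimidate with an (E) group on the far end carbon of the allyl part; the card takes, of each reaction, the path that passes through a chair-shaped saddle point. All energies here are electronic, at ωB97M-V/def2-TZVP//B3LYP-D3(BJ)/def2-SVP in the gas phase, and a barrier is measured from the minimum at the reactant end of the path. On the card the middle eight tenths of the barriers run from 27.9 kcal/mol to 38.6 kcal/mol, around a median of 34.1 kcal/mol. The card's test on itself: each member is left out in turn and given the median of the others; the mean absolute error is 3.8 kcal/mol, and 33% of the estimates lie within two kcal/mol. For this reaction the estimate, the median of the other members, is 33.8 kcal/mol. The barrier that the calculation finds for this reaction is 34.4 kcal/mol. Among the card's barriers this one lies inside the span that holds eight of ten. The estimate is 0.6 kcal/mol too low; this miss is smaller than the card's mean error, 3.8 kcal/mol. At the saddle point, N2-C3: between 2.18 Å and 2.26 Å in eight of ten of the card's reactions, 2.22 Å by the card's estimate, 2.23 Å in the calculation; O4-C1: between 1.96 Å and 2.05 Å in eight of ten of the card's reactions, 2.01 Å by the card's estimate, 1.99 Å in the calculation.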